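On seeing `C=[CH:7][O:5][CH:3]=[CH2:9]` beside `C=[CH:7][CH2:9][CH:3]=[O:5]`, the forecaster thought of a vinyl group handed over from oxygen to carbon. What can be read off the drawings without any reasoning? In the reactant C7 is bonded to O5, and O5 to C3, which carries a double bond to C9. In the product C7 is bonded to C9, and C3 has a double bond to O5. Between the two pictures C7-C9 forms and C7-O5 breaks. C3-O5 rises to a double bond, and C3-C9 drops to a single bond. The reacting atoms C7, O5, C3 and C9 close a ring of four atoms at the transition state.

How high should the barrier be? The forecaster reasoned that a shift of this kind through so small a ring would be costly for a plain alkyl group. It argued that the migrating carbon here is unsaturated and could bind to both ends of the receiving fragment at once. The forecaster expected this to bring the cost down noticeably, though it thought that the tight ring and the lost ether conjugation would keep the cost up.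

Where would the saddle point lie? The forecaster judged that the gain of a carbonyl group would release energy and might push the transition state toward the reactant. It also reasoned that in a tight ring both partial bonds should stay fairly short. The forecaster pictured C7-O5 as moderately stretched and C7-C9 as closed in but still longer than a finished bond. Weighing both bonds, it concluded that the transition state would be central.

The RGD1 data set reports no path followed from this saddle point at a DFT level; it assigned the saddle point to this reaction with a trained classifier. The saddle point and the energies are the set's: electronic energies at B3LYP-D3/TZVP in the gas phase, each side as the set optimised it. Ours, at B3LYP-D3(BJ)/def2-SVP on the set's geometries, are the bond orders (Wiberg, IAO basis) and the IAO charges.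

What has to be known about the geometry is the pair of partial bonds. The optimised saddle point has C7-O5 measuring 1.85 Å at the transition state. On that breaking bond, the forecast of 1.85 Å for C7-O5 is exactly the calculated value and counts as a hit. The other side of the ring shows C7-C9 measuring 2.15 Å. The forecast of 2.05 Å for C7-C9 is 0.10 Å shorter than the calculated value and counts as a hit.

A length alone does not say how much bonding is there; what do the bond orders give? The ring carries a C7-C9 bond order of 0.43 and a C7-O5 bond order of 0.49. The two bonds that only change order show a C3-O5 bond order of 1.50 and a C3-C9 bond order of 1.35. As shares of each bond's change: C7-C9 stands at 42% of its change in bond order, and C7-O5 stands at 53% of its change in bond order. The next question is where the two stand as a pair, and on average the two forming and breaking bonds stand at 47% of their change in bond order. Beside this stands a synchronicity of 0.89 at the transition state. As to the position of the saddle point, the blind forecast that the transition state would be central holds: the saddle point is central.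

What do the energies say? The two sides are separated by a reaction energy that comes to -15.0 kcal/mol. The way back meets a reverse barrier of 88.8 kcal/mol above the product. In the forward direction the calculation finds a barrier above the reactant that comes to 73.8 kcal/mol. Here the blind forecast of 60.0 kcal/mol for the barrier lies 13.8 kcal/mol under the calculated value.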